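On seeing `C=C(C)C(=C)O` beside `N=C=O`, the forecaster thought at once of a ring of six reacting atoms. You can check the ring on the labelled drawing, `C=C(C)[C:1]([OH:9])=[CH2:7].O=[C:3]=[NH:8]>>C=C(C)[C:1](=[O:9])[CH2:7][C:3](=O)[NH2:8]`. Go round it with me: C7, C1, O9, H9, N8, C3. Between the reactants and the product, C7-C3 forms and N8-H9 forms, while O9-H9 breaks. In the same comparison C7-C1 and C3-N8 each drop to a single bond and C1-O9 rises to a double bond. The product is one molecule, `C=C(C)C(=O)CC(N)=O`.

What did the forecaster make of the two partners? It reasoned that C7 would be the nucleophilic end of the enol, fed by O9. It thought that C3 would be strongly electrophilic, and that N8 should become more basic as C3 is attacked. The forecaster argued that the product would profit from a new ketone group and from an amide group, so it expected a strong release of energy. From that release it inferred that the barrier should be low and that the transition state would look like the reactants.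

How did it arrive at a figure for the barrier? The forecaster reasoned that attraction between the two partners would pull the barrier down. It also thought that bending the cumulene would cost energy, and it guessed a value that weighed the two against each other.

And the hydrogen? The forecaster expected H9 to sit mostly on O9 at the transition state. It guessed that O9-H9 would be stretched only a little beyond an ordinary hydroxyl bond. It pictured N8-H9 as a short contact that should still be well away from its bonded length in the product.

The saddle point and the energies are the RGD1 data set's: electronic energies at B3LYP-D3/TZVP in the gas phase, each side as the set optimised it, each molecule on its own. The set assigned the saddle point to this reaction with a trained classifier and reports no path followed from it at a DFT level. Bond orders (Wiberg, IAO basis) and IAO charges are ours, at B3LYP-D3(BJ)/def2-SVP on the set's geometries.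

Now look at the saddle point with the hydrogen in mind. Where does H9 stand with respect to the oxygen it belongs to in the reactant? The optimised structure has an O9-H9 distance of 1.04 Å at the transition state. On this bond, the forecast of 1.06 Å for O9-H9 was 0.02 Å too long, which counts as a hit. Turn to the other side of the same hydrogen, toward the nitrogen. There you find an N8-H9 distance of 1.57 Å. The forecast of 1.58 Å for N8-H9 was 0.01 Å too long, which counts as a hit. The carbon end of the ring completes the geometry with a C7-C3 distance of 2.04 Å.

Lengths are one way to read the picture; bond orders are another. The analysis assigns a bond order of 0.62 for O9-H9 and a bond order of 0.24 for N8-H9. For the carbon pair: the bond order of C7-C3 at the transition state, 0.39, is larger than that of N8-H9, 0.24.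

How far has each bond come between its value in the reactants and its value in the product? Take the three in turn: C7-C3 has made 42% of its change in bond order at the transition state, N8-H9 has made 28% of its change in bond order, and O9-H9 has made 28% of its change in bond order. You may also want one figure for the ring: on average the three forming and breaking bonds stand at 33% of their change in bond order. As to where the saddle point lies between the two sides, the blind forecast that the transition state would be early holds: the saddle point is early.

That leaves the energies. What does the product side look like? The calculation gives a reaction energy that comes to -29.5 kcal/mol. For the way back you have a reverse barrier above the product that comes to 40.4 kcal/mol. How high is the forward climb? It comes out as a barrier above the separate reactants that comes to 10.9 kcal/mol. For that height, the blind forecast of 9.0 kcal/mol for the barrier was 1.9 kcal/mol too low, which counts as a hit.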